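Before any barrier is quoted, what do the drawn structures themselves say? In `C=N[CH:9]([N:3]=C)[O:7][CH:4]=O` the carbon C9 carries one hydrogen and three heteroatom neighbours: the nitrogen N3, which is doubly bonded to a methylene end, a second nitrogen of the same kind, and the oxygen O7. That oxygen is joined on its other side to C4, a formyl carbon with a hydrogen and a doubly bonded oxygen of its own. The products are two molecules of one constitution, `C=N[CH:9]=[O:7]` and `C=[N:3][CH:4]=O`.

Which bonds have to change to get there? N3 has to leave C9 and arrive at the formyl carbon. C4-N3 forms. O7-C4 breaks, and C9-N3 breaks as well. C9-O7 rises to a double bond, and the oxygen stays with C9 as a new carbonyl group. At the saddle point the reacting atoms C9, N3, C4 and O7 form a ring of four atoms.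

What has to be fixed before an energy means anything? A convention comes next: what follows is electronic energy at B3LYP-D3(BJ)/def2-SVP in the gas phase wherever nothing else is named, with each barrier counted from the minimum at the reactant end of the path. The saddle point and the minima on both sides were optimised at that level; each other level named below is a single point on those structures.

How high is the climb at the geometry's own level, and what do the other two levels make of it? For the exchange of N3 between C9 and C4, keeping the structures of the saddle point and of the minima on both sides as B3LYP-D3(BJ)/def2-SVP gave them, the barrier in electronic energy above the minimum at the reactant end of the path in the gas phase is 34.6 kcal/mol at B3LYP-D3(BJ)/def2-SVP, 35.3 kcal/mol at B3LYP/def2-SVP and 36.5 kcal/mol at M06-2X/def2-TZVP.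

Where does the far end of the path lie? At the geometry's own level the calculation finds a reaction energy of 10.6 kcal/mol in electronic energy between the minima at the two ends of the path at B3LYP-D3(BJ)/def2-SVP in the gas phase. The second level returns a reaction energy of 9.3 kcal/mol in electronic energy between the minima at the two ends of the path at B3LYP/def2-SVP//B3LYP-D3(BJ)/def2-SVP in the gas phase. From the third comes a reaction energy of 13.4 kcal/mol in electronic energy between the minima at the two ends of the path at M06-2X/def2-TZVP//B3LYP-D3(BJ)/def2-SVP in the gas phase.

How does the barrier shift against the geometry's own level, one level at a time? For the level of like name, in electronic energy in the gas phase, the change from B3LYP-D3(BJ)/def2-SVP to B3LYP/def2-SVP//B3LYP-D3(BJ)/def2-SVP moves the barrier, counted from the minimum at the reactant end of the path, by 0.6 kcal/mol, which counts as about the same. For the remaining level, in electronic energy in the gas phase, the change from B3LYP-D3(BJ)/def2-SVP to M06-2X/def2-TZVP//B3LYP-D3(BJ)/def2-SVP raises the barrier, counted from the minimum at the reactant end of the path, by 1.8 kcal/mol.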